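Student: In `[NH:4]=[CH2:5].N[CH2:2][CH2:3][OH:1]>>[O:1]=[CH2:3].N[CH2:2][CH2:5][NH2:4]`, which bonds have to change, and how far does the barrier of this step depend on the kind of calculation behind it?

Tutor: Two bonds have to be made, C2-C5 and H1-N4, and two have to be broken, C3-C2 and O1-H1. By its class are meant the steps of two public data sets, computed anew, that share its pattern of bonds formed, broken and changed in order between the same elements. Now let us read the two molecules on the left. Methanimine, `[CH2:5]=[NH:4]`, is a single carbon, C5, double-bonded to a nitrogen, N4; C5 carries two hydrogens and N4 carries one. Ethanolamine, `N[CH2:2][CH2:3][OH:1]`, is a chain of two carbons: C2 carries an amino group and two hydrogens, C3 carries two hydrogens and the oxygen O1, and O1 carries the hydrogen H1. Neither molecule has a ring as drawn, and neither has a formal charge.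

Take the hydrogen H1 next: O1-H1 breaks and H1-N4 forms, which moves this hydrogen from the oxygen to the imine nitrogen. Then take the carbon chain: C3-C2 breaks and C2-C5 forms, which hands C2, with its amino group, from C3 over to C5. Two further bonds change in order: C3-O1 rises to a double bond, and C5-N4 drops to a single bond. The amino group stays on C2, and the hydrogens on carbon stay where they are. At the saddle point the reacting atoms C2, C3, O1, H1, N4 and C5 form a ring of six atoms.

On the right stand formaldehyde, `[CH2:3]=[O:1]`, in which C3 now bears a double bond to O1, and ethylenediamine, `N[CH2:2][CH2:5][NH2:4]`, with its new carbon-carbon link and with N4 now bearing two hydrogens.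

Electronic energies in the gas phase, barriers from the separated molecules; both levels on geometries from B3LYP-D3(BJ)/def2-SVP. This step's barrier reads 61.1 kcal/mol at B3LYP/def2-SVP and 56.1 kcal/mol at B3LYP-D3(BJ)/def2-SVP, a move by -5.0 kcal/mol. Over 130 steps of the class, computed alike, that change has a median of -6.7 kcal/mol; its middle eight tenths run from -8.1 kcal/mol to -5.5 kcal/mol: this step lies over the upper end of that span. A next step of this class computed alike: its barrier at B3LYP/def2-SVP plus the class's median, give or take 1.4 kcal/mol, is what to expect at B3LYP-D3(BJ)/def2-SVP: it held in eight of ten or more of these steps. For this step the sum did not come within the allowance: 54.4 kcal/mol, 1.7 kcal/mol from its barrier at B3LYP-D3(BJ)/def2-SVP; with nothing added the two barriers lie 5.0 kcal/mol apart; this step is one of the 130 steps counted.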